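`C[C:9](=[O:7])[C@@H:8](C1OCCO1)[SiH3:5]>>C/[C:9]([O:7][SiH3:5])=[CH:8]\C1OCCO1`

`C[C:9](=[O:7])[C@@H:8](c1ccncc1)[SiH3:5]>>C/[C:9]([O:7][SiH3:5])=[CH:8]\c1ccncc1`

As drawn, from left to right, either reaction is a 1,3-shift of a silyl group from carbon to oxygen.

Same in both: the acetyl end and the silyl group. Each reactant is a ketone with a methyl group and O7 on the carbonyl carbon C9. C9 is bonded to C8, which carries Si5 with its three hydrogens, one hydrogen of its own and one further group. The 1,3-dioxolan-2-yl member and the 4-pyridyl member change the same bonds: Si5-O7 forms, Si5-C8 breaks, C8-C9 rises to a double bond and C9-O7 drops to a single bond.

The one group that is changed is the substituent on C8, so it sits directly on a reacting atom: C8 loses its bond to Si5 and takes on the double bond to C9. In the 1,3-dioxolan-2-yl member this group is a saturated five-membered ring of three carbons and two oxygens, attached through the ring carbon between the two oxygens. In the 4-pyridyl member it is a six-membered ring of five carbons and one nitrogen, attached through the ring carbon opposite the nitrogen.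

Each product is a silyl enol ether: C9 carries the methyl group and O7, O7 carries Si5, and C8, now doubly bonded to C9, keeps its hydrogen and the changed group.

A barrier means, for both members, the height above the reactant at its lowest located minimum; both media use one set of geometries, optimised in the gas phase; the barriers are given in electronic energy, all of them at B3LYP-D3(BJ)/def2-SVP; a gap is called only where it is larger than 1.0 kcal/mol.

For the 1,3-dioxolan-2-yl member the barrier in the gas phase is 30.6 kcal/mol, for the 4-pyridyl member it is 26.4 kcal/mol, a gap of 4.2 kcal/mol with the 4-pyridyl member as the lower.

In a conductor-like polarizable continuum model of acetonitrile, the 1,3-dioxolan-2-yl member has a barrier of 31.8 kcal/mol and the 4-pyridyl member one of 26.1 kcal/mol, a gap of 5.7 kcal/mol with the 4-pyridyl member as the lower.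

The 1,3-dioxolan-2-yl member's barrier moves by +1.2 kcal/mol from the gas phase to the conductor-like model of acetonitrile, the 4-pyridyl member's by -0.3 kcal/mol; taken as the 4-pyridyl member's barrier less the 1,3-dioxolan-2-yl member's, the gap is -4.2 kcal/mol in the gas phase and -5.7 kcal/mol in the conductor-like model of acetonitrile, a move of 1.5 kcal/mol.

Over 196 counted pairs, made of 185 reactions of this class, a barrier's move has a median size of 0.8 kcal/mol, a gap's move one of 0.5 kcal/mol, and eight of ten gaps move by no more than 0.9 kcal/mol; of the 127 pairs whose gap is called in the gas phase, the order in the conductor-like model of acetonitrile is the same in 114, the reverse in none and too close to call in 13; this pair is among those counted.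

With a further pair of the class in view, the gap in the gas phase stands for the gap in the conductor-like model of acetonitrile, give or take 0.9 kcal/mol in eight cases of ten; a barrier by itself moves by 0.8 kcal/mol in the median, more than a gap (0.5 kcal/mol) but less than twice as far; what is counted is what the change of medium does to a pair's gap, not the error of the continuum model.

Worked on this pair: a move of 1.5 kcal/mol, beyond the allowance of 0.9 kcal/mol; the order of the two holds, with the 4-pyridyl member the lower in the gas phase as in the conductor-like model of acetonitrile.

How often such an estimate holds was counted on some computed cases of the class; for further cases it may hold less often.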